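`COC/[N:2]=[C:9](\C)[O:4][C:7](C)=O`

Question: what happens to the barrier and the transition state of the acetyl shift from O4 to N2 when the methoxymethyl group on N2 is replaced by a (trimethylsilyl)methyl group?

Answer: Both reactions share one reacting core: `COC/[N:2]=[C:9](\C)[O:4][C:7](C)=O>>COC[N:2]([C:9](C)=[O:4])[C:7](C)=O` for the methoxymethyl member and `C[Si](C)(C)C/[N:2]=[C:9](\C)[O:4][C:7](C)=O>>C[Si](C)(C)C[N:2]([C:7](C)=O)[C:9](C)=[O:4]` for the (trimethylsilyl)methyl member. C9 carries a methyl group, is double-bonded to N2 and single-bonded to O4, and O4 carries the acetyl carbon C7. In the same step N2-C7 forms and O4-C7 breaks, C9-O4 rises to a double bond and C9-N2 drops to a single bond. The product carries two acetyl groups on N2.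

The one change is the group on N2, drawn in `COC/[N:2]=[C:9](\C)[O:4][C:7](C)=O` and `C[C:7](=O)[O:4]/[C:9](C)=[N:2]/C[Si](C)(C)C`. N2 takes on the new bond, and the varied group stands directly on it. Both groups reach N2 through a methylene carbon, and that carbon bears a methoxy group in one member and a trimethylsilyl group in the other. Several questions are open. How high is the barrier in each member? How long are the two bonds to C7 at the transition state? Where does each step end?

Energies enter with the barrier. The level is ωB97M-V/def2-TZVP//B3LYP-D3(BJ)/def2-SVP in the gas phase and the energies are given in electronic energy, unless something else is named; a barrier is counted from the reactant at its lowest located minimum. In the calculation, going from the methoxymethyl member to the (trimethylsilyl)methyl member raises the barrier in electronic energy above the reactant at its lowest located minimum at ωB97M-V/def2-TZVP//B3LYP-D3(BJ)/def2-SVP in the gas phase by 2.1 kcal/mol, from 18.2 kcal/mol to 20.3 kcal/mol.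

Now the transition states, member beside member. The varied group stands on N2. The bond to ask about next is N2-C7, the new one that ends on that atom. What distance separates N2 from C7 at the saddle point? In the optimised structures, N2-C7 at the transition state of the (trimethylsilyl)methyl member, 1.86 Å, is shorter than that bond at the transition state of the methoxymethyl member, 1.92 Å. On the other side of C7 stands O4-C7, the bond that breaks. What length does it have at the same point? In the computed saddle points, O4-C7 at the transition state of the methoxymethyl member, 1.74 Å, is longer than that bond at the transition state of the (trimethylsilyl)methyl member, 1.69 Å.

How far has each bond changed on the way from the reactant? Bond orders are Wiberg bond orders in the IAO basis, at B3LYP-D3(BJ)/def2-SVP. Counted that way, the two members are about the same in the share of its change in bond order that N2-C7 has made and the share of its change in bond order that O4-C7 has made, all at the transition state. As for the position of the saddle point on the path, the transition state is central in both members.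

The end of the path remains. Both products carry the two acetyl groups on N2 and differ in the varied group alone. For the step as a whole, the reaction energy in electronic energy between the separate, relaxed molecules of the two sides at ωB97M-V/def2-TZVP//B3LYP-D3(BJ)/def2-SVP in the gas phase for the (trimethylsilyl)methyl member, -14.2 kcal/mol, is higher than that for the methoxymethyl member, -17.6 kcal/mol. As a second reading of the barrier, the barrier in electronic energy above the reactant at its lowest located minimum at B3LYP-D3(BJ)/def2-SVP in the gas phase for the methoxymethyl member, 16.4 kcal/mol, is lower than that for the (trimethylsilyl)methyl member, 19.0 kcal/mol.

Does the N2-C7 distance at the transition state go along with the barrier in this pair?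

In this pair the lower barrier in electronic energy above the reactant at its lowest located minimum at ωB97M-V/def2-TZVP//B3LYP-D3(BJ)/def2-SVP in the gas phase goes with the longer N2-C7 distance at the transition state.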